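The case begins with the drawn structures: `COc1cc(/C=C/C(=O)/C=C/c2ccc(Cl)cc2Cl)ccc1OC[C:9]#[CH:8].C1CCC([N:5]=[N+:4]=[N-:6])CC1>>COc1cc(/C=C/C(=O)/C=C/c2ccc(Cl)cc2Cl)ccc1OC[c:9]1[cH:8][n:6][n:4][n:5]1C1CCCCC1`. The drawing shows a cycloaddition of an azide to a terminal alkyne that gives the 1,5-triazole.

On the left stands a substrate whose terminal alkyne is tied through a methylene to an ether oxygen on an aryl ring. That ring also carries a methoxy group and a chain with a ketone between two carbon-carbon double bonds, and the chain ends in a second aryl ring bearing two chlorine atoms. C8 is the terminal alkyne carbon and bears the hydrogen, while C9 bears the methylene. The cyclohexyl azide carries its ring on N5, with N4 in the centre of the azide and N6 at its terminus. The azide is drawn with a formal positive charge on N4 and a formal negative charge on N6. In the product C8-N6 and C9-N5 are new bonds, and C8, C9, N4, N5 and N6 make up the triazole ring. The cyclohexyl group stands on N5 and the methylene on C9, which are adjacent ring atoms.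

The forecaster was given the structures, the bonds that change, the method and the questions, and no number. The forecaster reasoned that the methylene and the ether oxygen would insulate the alkyne from the distant rings. The forecaster judged the alkyne to be essentially unactivated and the azide to be a simple alkyl azide. The forecaster expected little orbital assistance from either partner. The forecaster expected the main cost to be the bending of azide and alkyne. It reasoned that bonding between the partners would repay this cost only in part. The forecaster expected lost dispersion contact between the partners to add to the barrier. The forecaster argued that the cyclohexyl group on N5 and the methylene on C9 should hold C9-N5 back. It reasoned that the terminal N6 could approach the bare C8 more closely. C8-N6 was expected to be the shorter forming bond at the transition state.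

Energies and structures stem from OrbMol v2, a neural network potential. The potential was built to copy ωB97M-V/def2-TZVPD. A small network taught on like steps at the potential's target DFT level corrected both geometries and energies. Barriers count from the complex of both partners, in gas-phase electronic energy.

The calculation yields a barrier of 22.5 kcal/mol. The blind forecast of 23.0 kcal/mol for the barrier lay 0.5 kcal/mol too high. The step carries a -70.7 kcal/mol reaction energy from one end of the path to the other. The start is one located arrangement of the partners, in one conformer, which need not be the lowest.

The bonds themselves come next. GFN2-xTB gave the Wiberg bond orders and the charges. Inside the alkyne and azide units the calculation gives a bond order of 2.58 for C8-C9 in the transition structure, a bond order of 1.49 for N5-N4 and a bond order of 2.05 for N4-N6. Between the partners there are a bond order of 0.30 for C8-N6 and a bond order of 0.25 for C9-N5.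

The triazole ring of the product has C8-N6 measuring 1.35 Å at the path's product end and C9-N5 measuring 1.35 Å at the product end of the path. The optimised saddle point has C8-N6 measuring 2.11 Å. The forecast of 2.10 Å for C8-N6 lay 0.01 Å too short. The other forming bond shows a C9-N5 distance of 2.14 Å at the transition state. The forecast of 2.27 Å for C9-N5 proved 0.13 Å too long.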